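Two methyl groups and a cyclopentyl group sit on the reacting atoms of this step, and you can read them straight off the drawing: `C[C:7]#[N+:3][N-:8]/[C:4](C)=[N:1]/C1CCCC1>>C[c:7]1[n:3][n:8][c:4](C)[n:1]1C1CCCC1`. The step drawn here, read from left to right, is a ring closure of an N-imidoyl nitrile imine to a 4H-1,2,4-triazole.

Let us walk along the open chain of the reactant. What does C7 carry? It bears one methyl group and is triple-bonded to N3. N3 has the formal positive charge and is singly bonded to N8, which has the formal negative charge. N8 is singly bonded to C4, and C4 bears the second methyl group. C4 is double-bonded to N1, and N1 bears the cyclopentyl group.

Which atoms have to meet? The two ends of that five-atom chain, C7 and N1: C7-N1 forms. And what else changes in the drawing? C7-N3 drops from a triple to a double bond, N8-C4 rises to a double bond, and C4-N1 drops to a single bond. What is new in the product? You now have a five-membered ring, the formal charges on N3 and N8 are gone, and N1 bears bonds to C7, C4 and the cyclopentyl group.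

In this class one molecule passes through the saddle point; its barriers here are measured from the reactant at its lowest located minimum, at B3LYP-D3(BJ)/def2-SVP, on that level's own geometries and harmonic frequencies, the gas ideal at 1 atm, 298.15 K. From electronic to Gibbs free energy a barrier adds three changes: zero-point energy, thermal enthalpy, and entropy times minus the temperature. +1.3 kcal/mol: that is the correction of this step, whose barrier is 4.9 kcal/mol in electronic energy and 6.2 kcal/mol in free energy. The class is counted over 33 steps: their median correction is +0.7 kcal/mol, and four in five of them fall between +0.4 kcal/mol and +1.2 kcal/mol; the step told here lies over that range. With only the electronic barrier of a further step in hand: add 0.7 kcal/mol, keep 0.5 kcal/mol as margin; at least four of five counted steps lay inside. For this step the sum is 5.6 kcal/mol, the computed barrier 6.2 kcal/mol: a gap of 0.6 kcal/mol, outside the margin.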